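`O=C[C:2]1=[C:9](C(F)(F)F)[C@@H:7]2CC[C@H:5]1[C:6]2=[O:1]`

What changes in the loss of carbon monoxide from this bridged ketone when the group on C2 is formyl in place of acetoxymethyl?

Let us begin with the drawings: the formyl member is `O=C[C:2]1=[C:9](C(F)(F)F)[C@@H:7]2CC[C@H:5]1[C:6]2=[O:1]`, and the acetoxymethyl member is `CC(=O)OC[C:2]1=[C:9](C(F)(F)F)[C@H:7]2CC[C@@H:5]1[C:6]2=[O:1]`. Each reactant holds a six-membered carbon ring with a double bond in it. Across that ring runs a carbonyl bridge: C6, carrying O1, is bonded to C5 and to C7. The double bond is C2-C9, C2 is bonded to C5, and C9 is bonded to C7 and carries the trifluoromethyl group. In the step, C5-C6 and C7-C6 break, and C6 leaves with O1 as carbon monoxide. C2-C5 and C7-C9 each rise to a double bond, C6-O1 rises to a triple bond, and C9-C2 drops to a single bond. So the group that varies stands on a reacting atom. In one member C2 carries a formyl group, its carbonyl carbon bonded straight to the ring; in the other it carries a methylene holding the ester group. No other group differs.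

What would one expect from these structures alone? The forecaster reasoned that the formyl group would conjugate with the diene developing at the transition state. It thought the acetoxymethyl group could act only weakly, through induction. The forecaster argued that the transition state would have more pi density to spread out than the alkene of the reactant. It expected the formyl member to have the lower barrier, and it put a figure on the gap.

The level is ωB97M-V/def2-TZVP//B3LYP-D3(BJ)/def2-SVP in the gas phase and the energies are given in electronic energy, unless something else is named; a barrier is counted from the reactant at its lowest located minimum. On the direction of the effect, the blind forecast that the formyl member would have the lower barrier holds: the barrier in electronic energy above the reactant at its lowest located minimum at ωB97M-V/def2-TZVP//B3LYP-D3(BJ)/def2-SVP in the gas phase for the formyl member, 35.1 kcal/mol, is lower than that for the acetoxymethyl member, 37.3 kcal/mol. The blind forecast of 2.0 kcal/mol for the gap by which the formyl member would lie below the other, both barriers taken in electronic energy above the reactant at its lowest located minimum at ωB97M-V/def2-TZVP//B3LYP-D3(BJ)/def2-SVP in the gas phase, came out 0.2 kcal/mol too small, which counts as a hit. Between the two members, the barrier in electronic energy above the reactant at its lowest located minimum at ωB97M-V/def2-TZVP//B3LYP-D3(BJ)/def2-SVP in the gas phase of the formyl member lies 2.2 kcal/mol below that of the acetoxymethyl member.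

Now we can look at each transition state, one bond at a time. By bond order is meant the Wiberg bond order in the IAO basis, by charge the IAO charge, at B3LYP-D3(BJ)/def2-SVP. Start at C2: its ring neighbour C5 holds one of the two bonds that break. In the optimised structures, C5-C6 at the transition state of the acetoxymethyl member, 2.12 Å, is longer than that bond at the transition state of the formyl member, 1.99 Å. Across the bridge sits C7, bonded to C6 as well. At that end, C7-C6 at the transition state of the formyl member, 2.25 Å, is longer than that bond at the transition state of the acetoxymethyl member, 2.07 Å. Each member can now be read by itself. In the formyl member, C7-C6 is further along than C5-C6 at the transition state of the formyl member. For the acetoxymethyl member, C5-C6 and C7-C6 are about equally far along at the transition state of the acetoxymethyl member. On the path as a whole, the transition state is central in both members.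

Next come the charges. On C5, next to the varied group, the charge on C5 at the transition state of the formyl member, -0.07 e, is more positive than that at the transition state of the acetoxymethyl member, -0.10 e. At the two remaining carbons, the two members are about the same in the charge on C7 and the charge on C6, all at the transition state.

Where does the step end? Both members give carbon monoxide and a ring with two double bonds, and the reaction energy in electronic energy between the separate, relaxed molecules of the two sides at ωB97M-V/def2-TZVP//B3LYP-D3(BJ)/def2-SVP in the gas phase for the formyl member, 6.2 kcal/mol, is lower than that for the acetoxymethyl member, 8.0 kcal/mol. Another pair of barriers comes with the geometries themselves: the barrier in electronic energy above the reactant at its lowest located minimum at B3LYP-D3(BJ)/def2-SVP in the gas phase for the formyl member, 32.6 kcal/mol, is lower than that for the acetoxymethyl member, 34.8 kcal/mol.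

Does the C5-C6 distance at the transition state go along with the barrier in this pair?

In this pair the lower barrier in electronic energy above the reactant at its lowest located minimum at ωB97M-V/def2-TZVP//B3LYP-D3(BJ)/def2-SVP in the gas phase goes with the shorter C5-C6 distance at the transition state.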